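How high is the barrier for this step? Turn to the drawing and read it with care. `CC(C)(C)OC(=O)N(C1=CC(=O)CCC1)c1cc[c:2]([Br:1])cc1.[Cu:4]<-1(<-[n]2ccccc2-c2cccc[n]21)[N:3]1C(CCC1)=O>>[Cu:4]<-1([c:2]2ccc(cc2)N(C2CCCC(C=2)=O)C(OC(C)(C)C)=O)(<-[n]2c(-c3[n]1cccc3)cccc2)([Br:1])[N:3]1C(=O)CCC1`. The step is an oxidative addition of an aryl halide to a neutral copper complex. The aryl bromide carries Br1 on ring carbon C2, and the para carbon of that ring carries a nitrogen with a tert-butyl carbamate and a cyclohexenone ring. The energies and structures were obtained with OrbMol v2 (a neural network potential). What sits on the metal? In the starting complex Cu4 carries bipyridine and a deprotonated pyrrolidinone. An arrow in the drawing is a bond whose two electrons come from the ligand. The two molecules make up one complex at the start, and the aryl halide is not yet bound to Cu4 at the start, and its approach is part of the climb. The remaining steps of the cycle were not computed. As drawn, Cu4-C2 and Cu4-Br1 form while C2-Br1 breaks.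

The forecaster had the structures, the type of step, the method and a remark on the start, but no number. The forecaster took Cu4 for an electron-rich, low-valent centre, its filled orbitals raised by the amide anion at N3 while bipyridine accepted some density, and judged it a competent but not strong nucleophile. The forecaster reasoned that copper, with its low and contracted d orbitals, resisted the change to a high-valent form, and it expected a substantial barrier, well above what a comparable nickel or palladium centre needed. The para nitrogen shared its lone pair with the carbamate carbonyl and the enaminone, and the forecaster counted it only a mild donor, leaving the C2-Br1 bond neither activated nor strongly deactivated. With bromide a moderate leaving group, the saddle point was pictured as an insertion of the metal, with some charge moving onto Br1. Contact between the aryl halide and the complex was taken to steady the start, a gain the climb had to pay back in part. The crowded high-valent product, holding aryl, bromide, amidate and chelate, gained new bonds that did not fully repay the broken aryl-bromine bond and the promotion cost, and the step was judged uphill. From an uphill step the forecaster expected a fairly late saddle point, with the bond from metal to aryl carbon nearly formed and the bond to bromine well stretched.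

Now to the calculation. OrbMol v2 aims to copy ωB97M-V/def2-TZVPD; a small network taught at this level on similar steps corrected its electronic energies. All three points were computed with paired spins, as a singlet, and zero-point energy is left out of the electronic energies. The measure is gas-phase electronic energy, from the starting form. The climb ends at a saddle point 34.7 kcal/mol above the start. The start is one located arrangement of the partners, in one conformer, which need not be the lowest. The guess of 27.0 kcal/mol for the barrier came out 7.7 kcal/mol too low. And the overall step? Counted from the start, the final form is 26.9 kcal/mol higher. On the end minus the start the forecaster offered 8.0 kcal/mol, which is 18.9 kcal/mol too low. How do the angles at Cu4 move? The angle C2-Cu4-Br1 is 59° at the top of the barrier and 95° in the final form, and the angle N3-Cu4-C2 passes from 98° at the top of the barrier to 80° in the final form. At the top of the barrier Cu4-N3 is 1.96 Å, in the final form 1.89 Å. Cu4-Br1 goes from 2.37 Å at the top of the barrier to 2.36 Å in the final form. How far does C2-Br1 stretch? At the top of the barrier C2-Br1 reads 2.21 Å; it is 1.90 Å in the starting form and 3.16 Å in the final form. The guess for C2-Br1 in the transition state, 2.12 Å, turned out 0.09 Å too short. And the new bond to the aryl carbon? Cu4-C2 is 2.07 Å at the top of the barrier and 1.90 Å in the final form. For Cu4-C2 at the saddle the guess came to 1.98 Å, 0.09 Å too short.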